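A: Begin with what the forecaster could see. It had the two drawn structures, `C[CH2:7]/[N+:9]([O-:1])=C(/C)N` and `CCO/N=C(\C)N`, the list of bonds that change, the level and the medium. It had no number from the calculation.

B: And what do the drawings alone say?

A: The ethyl group hangs by its methylene carbon C7 on the positively charged nitrogen N9, and N9 carries the negatively charged oxygen O1. In the product the same carbon sits on O1, and both formal charges are gone. C7-N9 breaks and C7-O1 forms. The link between N9 and O1 is drawn in both structures.

B: What did the forecaster make of that?

A: The forecaster pictured the migrating carbon bridging the nitrogen and the oxygen, partly bonded to both. It reasoned that a primary carbon would get no help in such a cation-like position. The forecaster thought that the amino group would spread charge into the nitrogen-oxygen unit and would not assist the migrating carbon. From this the forecaster concluded that the climb should be costly.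

B: Was there an argument in the other direction?

A: Yes. The forecaster argued that wiping out the charge separation would release energy and should take something off the barrier. It reasoned that this release should keep the breaking bond the shorter of the two at the saddle point, and that a bridging arrangement would not let the two distances differ greatly. For the look of the transition state the forecaster expected a central one.

B: Then geometry comes next. Where does C7 start and where does it end up?

A: The optimised structures have C7-N9 at 1.48 Å at the reactant end of the path, and the new link comes out as C7-O1 at 1.42 Å at the product end of the path.

B: And at the saddle point, on the oxygen side?

A: There the calculation finds C7-O1 at 1.89 Å at the transition state. On that distance, the forecast of 2.05 Å for C7-O1 was 0.16 Å too long.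

B: The nitrogen side?

A: The computed structure has C7-N9 at 1.82 Å. The forecast of 1.95 Å for C7-N9 was 0.13 Å too long, which counts as a hit.

B: Lengths are one gauge. How far have the bonds come in bond order?

A: A word on the convention: bond orders are Wiberg bond orders in the IAO basis and charges are IAO charges, at B3LYP-D3(BJ)/def2-SVP. The saddle point shows C7-O1 with a bond order of 0.38 at the transition state and C7-N9 with a bond order of 0.47. As progress, C7-O1 has made 36% of its change in bond order, and C7-N9 has made 50% of its change in bond order.

B: And the pair as a whole?

A: On average the two forming and breaking bonds stand at 43% of their change in bond order. As for where the saddle point lies, the blind forecast that the transition state would be central holds: this is a central transition state.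

B: Do the charges move?

A: In the calculation the nitrogen goes from 0.21 e on N9 at the reactant end of the path to -0.10 e on N9 at the transition state. The migrating carbon goes from -0.15 e on C7 at the reactant end of the path to 0.01 e on C7 at the transition state. The oxygen has -0.58 e on O1 at the reactant end of the path and -0.51 e on O1 at the transition state.

B: Is there any stop on the way?

A: The path runs in one stage.

B: Now the energies. How are they counted?

A: Throughout, barriers are counted from the minimum at the reactant end of the path; unless something else is named they are given in electronic energy, in the gas phase, at ωB97M-V/def2-TZVP//B3LYP-D3(BJ)/def2-SVP. Between the two ends the computation yields a -10.9 kcal/mol reaction energy in electronic energy between the minima at the two ends of the path at ωB97M-V/def2-TZVP//B3LYP-D3(BJ)/def2-SVP in the gas phase.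

B: How high is the climb?

A: The migration has a barrier of 65.2 kcal/mol in electronic energy above the minimum at the reactant end of the path at ωB97M-V/def2-TZVP//B3LYP-D3(BJ)/def2-SVP in the gas phase. Concerning that height, the blind forecast of 42.0 kcal/mol for the barrier in electronic energy above the minimum at the reactant end of the path at ωB97M-V/def2-TZVP//B3LYP-D3(BJ)/def2-SVP in the gas phase was 23.2 kcal/mol too low.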